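How high is the barrier when this diazo compound adds to this alkyne, and what does the transition state look like?

Let us begin with what the forecaster could see: the structures, the bonds that change, the level, the medium and the question asked. It could see no number of the calculation.

Here is the reaction as drawn: `COC(=O)[C:5](C)=[N+:9]=[N-:1].c1cncc(C[C:2]#[CH:6])c1>>COC(=O)[C@@:5]1(C)[N:9]=[N:1][C:2](Cc2cccnc2)=[CH:6]1`. The step drawn here, read from left to right, is a 1,3-dipolar cycloaddition of a diazo compound to an alkyne. Partner A is `COC(=O)[C:5](C)=[N+:9]=[N-:1]`, which bears N1, C5 and N9, and partner B is `[CH:6]#[C:2]Cc1cccnc1`, which bears C2 and C6.

Read the drawing atom by atom. In partner A, C5 carries a methyl group and the ester group, N9 sits between C5 and N1, and N1 is the terminal nitrogen. In partner B, C6 is the terminal alkyne carbon with its hydrogen, and C2 carries the methylene group that links to the pyridine ring. The new bonds are C5-C6 and N1-C2, and they close a five-membered ring of C5, N9, N1, C2 and C6. C5-N9 drops to a single bond. The product ring has a double bond between N9 and N1 and another between C2 and C6.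

The forecaster reasoned that C5 was the nucleophilic end of the dipole and that C6 was the more electrophilic carbon of the triple bond. It expected C5-C6 to be the shorter of the two forming bonds at the transition state. The forecaster thought N1 a weaker nucleophile that had to reach the substituted carbon C2. It expected N1-C2 to lag and to stay longer. The forecaster argued that the ester group would weaken the nucleophilicity of the dipole and raise the barrier somewhat. It assumed that the pyridylmethyl group was essentially a neutral alkyl substituent and that no strong polarisation would lower the barrier. The forecaster concluded that both bonds would be far from their final lengths yet clearly engaged and that the transition state would be central. It guessed a figure for the barrier and a distance for each of the two forming bonds.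

Now the calculation. Unless something else is named, barriers are counted from the separated molecules and given in electronic energy, in the gas phase, at ωB97M-V/def2-TZVP//B3LYP-D3(BJ)/def2-SVP. The path has a single stage. One energy for the climb is a barrier of 10.9 kcal/mol above the separated molecules, in electronic energy at B3LYP-D3(BJ)/def2-SVP in the gas phase. The second energy for the same climb is a barrier of 15.8 kcal/mol above the separated molecules, in electronic energy at ωB97M-V/def2-TZVP//B3LYP-D3(BJ)/def2-SVP in the gas phase. The blind forecast of 23.0 kcal/mol for the barrier in electronic energy above the separated molecules at ωB97M-V/def2-TZVP//B3LYP-D3(BJ)/def2-SVP in the gas phase turned out 7.2 kcal/mol too high.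

Over the whole step the calculation arrives at a -50.6 kcal/mol reaction energy between the separate, relaxed molecules of the two sides, in electronic energy at ωB97M-V/def2-TZVP//B3LYP-D3(BJ)/def2-SVP in the gas phase.

Each partner pays a price to reach the shape it has at the transition state. The electronic distortion energy of partner B at B3LYP-D3(BJ)/def2-SVP in the gas phase, 10.2 kcal/mol, is smaller than that of partner A, 21.6 kcal/mol. Set against that stands an electronic interaction energy of -20.8 kcal/mol between the two distorted partners at the transition state at B3LYP-D3(BJ)/def2-SVP in the gas phase.

Then the forming bonds themselves. The optimised structure has a C5-C6 distance of 2.20 Å at the transition state. The forecast of 2.25 Å for C5-C6 turned out 0.05 Å too long, which counts as a hit. At the other end of the ring, the same structure shows an N1-C2 distance of 2.25 Å. The forecast of 2.45 Å for N1-C2 turned out 0.20 Å too long. The product has a C5-C6 distance of 1.50 Å at the product end of the path and an N1-C2 distance of 1.44 Å.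

Next, the look of the transition state. Charges are IAO charges and bond orders are Wiberg bond orders in the IAO basis, at B3LYP-D3(BJ)/def2-SVP. The bond order of C5-C6 at the transition state, 0.32, and that of N1-C2, 0.28, are about the same. In the bonds already present, the structure has a C5-N9 bond order of 1.23 at the transition state, a C6-C2 bond order of 2.52 and an N9-N1 bond order of 2.28. C5-C6 has covered 31% of the way to its product bond order, and N1-C2 has covered 26% of the way to its product bond order. On average the two forming bonds stand at 29% of their change in bond order, with a synchronicity of 0.91 at the transition state. The blind forecast that the transition state would be central does not hold: this is an early transition state.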